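Which bonds have to be made, and which broken, in `C=C/[CH:9]=[N+:2](\C)[CH2-:5].C[C:1]#[C:8]C(F)F>>C=C[C@H:9]1[N:2](C)[CH2:5][C:8](C(F)F)=[C:1]1C`? Walk along the labels with me. Two bonds form: C9-C1 and C5-C8. On the left you have a chain of three atoms, C9, N2 and C5, with a positive charge drawn on N2 and a negative charge on C5. C9 carries the vinyl group, N2 a methyl group, and C5 is a methylene end. In the partner, C1 bears a methyl group and C8 the difluoromethyl group. And the bonds already there? C9-N2 drops to a single bond, and C1-C8 goes from a triple to a double bond. Now trace the product: C9, N2, C5, C8, C1 and back to C9, a ring of five atoms.

The step drawn here, read from left to right, is a 1,3-dipolar cycloaddition of an azomethine ylide to an alkyne.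

How do you get from these structures to a number? You need a saddle point, and the calculation located one at B3LYP-D3(BJ)/def2-SVP, the level at which the minima on both sides were optimised too. At that saddle point the reacting atoms form a ring of five atoms. Every other level you meet here is a single point on those geometries. So two questions are open. How high is the barrier at the geometry's own level? And how far does the number differ at the other levels?

Keep in mind the setting, unless another is named: electronic energy, B3LYP-D3(BJ)/def2-SVP, the gas phase, with a barrier measured from the complex of the two partners. Starting from the geometry's own level, the calculation gives a 4.9 kcal/mol barrier at B3LYP-D3(BJ)/def2-SVP in the gas phase, in electronic energy, above the complex of the two partners. From one end of the path to the other, the step comes with a reaction energy of -68.3 kcal/mol at B3LYP-D3(BJ)/def2-SVP in the gas phase, in electronic energy, between the minima at the two ends of the path.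

Now for the single points. Try M06-2X/6-31G(d) on those structures, and you get a 4.9 kcal/mol barrier at M06-2X/6-31G(d)//B3LYP-D3(BJ)/def2-SVP in the gas phase, in electronic energy, above the complex of the two partners. The two ends of the path come with a reaction energy of -76.8 kcal/mol at M06-2X/6-31G(d)//B3LYP-D3(BJ)/def2-SVP in the gas phase, in electronic energy, between the minima at the two ends of the path. What is the shift? Set against B3LYP-D3(BJ)/def2-SVP, M06-2X/6-31G(d)//B3LYP-D3(BJ)/def2-SVP moves the barrier, counted from the complex of the two partners, by 0.0 kcal/mol: the two values count as about the same; both barriers are in electronic energy in the gas phase.

Then take ωB97X-D/def2-SVP. The saddle point now stands at a 5.6 kcal/mol barrier at ωB97X-D/def2-SVP//B3LYP-D3(BJ)/def2-SVP in the gas phase, in electronic energy, above the complex of the two partners. For the whole step, this single point yields a reaction energy of -79.8 kcal/mol at ωB97X-D/def2-SVP//B3LYP-D3(BJ)/def2-SVP in the gas phase, in electronic energy, between the minima at the two ends of the path. And the shift here? Set against B3LYP-D3(BJ)/def2-SVP, ωB97X-D/def2-SVP//B3LYP-D3(BJ)/def2-SVP moves the barrier, counted from the complex of the two partners, by 0.7 kcal/mol: the two values count as about the same; both barriers are in electronic energy in the gas phase.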